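`[Au+:3]<-1(<-[C:1](#[C:5]1C)c1c([NH2:2])ccc(SCc2csc(n2)-c2cnccc2)c1)<-[C:4]1N(CCN1c1c(C)cc(cc1C)C)c1c(C)cc(cc1C)C`

How high is the barrier when the amino nitrogen N2 attacks the alkyne held on gold? Here is the step, from the gold-held alkyne to the vinyl gold ring: `[Au+:3]<-1(<-[C:1](#[C:5]1C)c1c([NH2:2])ccc(SCc2csc(n2)-c2cnccc2)c1)<-[C:4]1N(CCN1c1c(C)cc(cc1C)C)c1c(C)cc(cc1C)C>>[Au:3]([C:1]1c2cc(ccc2[NH2+:2][C:5]=1C)SCc1nc(-c2cccnc2)sc1)<-[C:4]1N(CCN1c1c(cc(cc1C)C)C)c1c(C)cc(cc1C)C`.

What happens here is the attack of an ortho heteroatom on an aryl alkyne bound to gold. In the drawing, C1 and C5 are the alkyne carbons, both held side-on by Au3; C1 carries the benzene ring and C5 carries a methyl group. The amino group N2 sits on the ring carbon next to the one bearing C1. Para to N2, the benzene ring also carries a sulfur, joined through a methylene to a thiazole ring, and that thiazole bears a pyridine ring. In the starting complex Au3 bears a dimesityl imidazolidinylidene carbene. Its carbene carbon is labelled C4. In the drawing C5-N2 forms while Au3-C5 breaks. At the end, N2 is an ammonium nitrogen in a five-membered ring with C5, C1 and two benzene carbons. Both energies and geometries were produced by OrbMol v2 (a neural network potential). The complex is a cation with one charge, treated without a counterion.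

The forecaster had the structures, the type of step, the method and a remark on the start, but no number. The forecaster took the saturated carbene on C4 as a strong sigma donor that left the gold less electrophilic, though the cationic gold still pulled electron density from the alkyne. The forecaster reasoned that the aryl group favoured positive charge at C1, yet the tether sent the amine to C5, and gold had to slip fully onto C1 while leaving C5. The closure was endo, and bending an alkyne held rigidly by the benzene ring was judged to cost real strain, while the aniline nitrogen counted as only a moderate nucleophile because its lone pair was conjugated with the ring. The end was read as a vinyl gold with a full sigma bond, but also as an ammonium with no base nearby, cut off from the arene and on a ring not yet aromatic. The forecaster let that localised charge offset much of the gain from trading a pi bond for sigma bonds, and settled on mild exothermicity. Slippage was thought to run ahead of bond formation, which put the saddle point early to central.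

Here is what came out. OrbMol v2 approximates ωB97M-V/def2-TZVPD, and a small network taught at this level on like steps corrected the electronic energies. Zero-point energy is left out of the electronic energies. Gas-phase electronic energy is meant, measured from the starting minimum. This step has a barrier that comes to 14.2 kcal/mol. The path was traced from a single initial conformer. On the barrier the forecaster offered 16.0 kcal/mol, which is 1.8 kcal/mol too high. The second minimum sits 7.9 kcal/mol below the first, which leaves 22.1 kcal/mol for the reverse step. The guess for end minus start, -5.0 kcal/mol, lay 2.9 kcal/mol too high.

Now the bonds along the path. C5-N2 goes from 2.27 Å in the transition state to 1.51 Å in the second minimum. On C5-N2 in the transition structure the forecaster named 2.00 Å, which is 0.27 Å too short. Au3-C5 stands at 2.70 Å at the transition state, against 2.24 Å in the first minimum and 3.04 Å in the second minimum. For Au3-C5 at the transition state the forecast stood at 2.72 Å, 0.02 Å too long. In the first minimum Au3-C1 is 2.24 Å, at the transition state 2.08 Å, in the second minimum 2.04 Å. In the first minimum the angle Au3-C1-C5 is 74°, at the saddle point 106°, in the second minimum 127°. C1-C5 moves from 1.23 Å through 1.26 Å in the transition structure to 1.33 Å. Au3-C4 is 2.04 Å in the first minimum, 2.03 Å at the transition state and 2.04 Å in the second minimum, and the angle C4-Au3-C1 is 178° both at the transition state and in the second minimum. The earlier and later steps of the cycle were left out.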